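`C[C:9]1(C)[O:8][CH:1]=[C:3]1C(=O)C(F)(F)F`

C9 carries two methyl groups and is bonded to O8, C3 carries a trifluoroacetyl group, and C1 carries one hydrogen. The atoms C9, O8, C1 and C3 make up a four-membered ring in the reactant, with a double bond between C1 and C3. The step under discussion is drawn as `C[C:9]1(C)[O:8][CH:1]=[C:3]1C(=O)C(F)(F)F>>C[C:9](C)=[C:3](C(=O)C(F)(F)F)[CH:1]=[O:8]`. As drawn, from left to right, this step is a four-electron ring opening of a 2H-oxete. Reading the two sides against each other, O8-C9 breaks, O8-C1 rises to a double bond, C3-C9 rises to a double bond and C1-C3 drops to a single bond. The product is an open chain: C3 bears an aldehyde group beside the trifluoroacetyl group, and it is doubly bonded to C9, which keeps both methyl groups.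

The drawing shows which bonds change, and it carries no energy. How high is the saddle point between these two structures, and how far does that number differ from level to level? How far below the reactant does the product lie at each level? The saddle point and the minima on both sides were optimised at B3LYP-D3(BJ)/def2-SVP in the gas phase, and each other level enters as a single point on those structures. Energies are given in electronic energy at B3LYP-D3(BJ)/def2-SVP in the gas phase, unless something else is named, and a barrier is counted from the reactant at its lowest located minimum.

The calculation opens this series with a barrier of 18.9 kcal/mol at B3LYP-D3(BJ)/def2-SVP in the gas phase, in electronic energy, above the reactant at its lowest located minimum. The first single point returns a barrier of 19.8 kcal/mol at B3LYP/6-31G(d)//B3LYP-D3(BJ)/def2-SVP in the gas phase, in electronic energy, above the reactant at its lowest located minimum. With the second, the ring opening has a barrier of 18.7 kcal/mol at B3LYP-D3(BJ)/6-31G(d)//B3LYP-D3(BJ)/def2-SVP in the gas phase, in electronic energy, above the reactant at its lowest located minimum. A third single point assigns the step a barrier of 17.4 kcal/mol at B3LYP-D3(BJ)/def2-TZVP//B3LYP-D3(BJ)/def2-SVP in the gas phase, in electronic energy, above the reactant at its lowest located minimum. The fourth yields a barrier of 26.2 kcal/mol at M06-2X/6-31G(d)//B3LYP-D3(BJ)/def2-SVP in the gas phase, in electronic energy, above the reactant at its lowest located minimum. The fifth closes the series with a barrier of 22.5 kcal/mol at ωB97X-D/def2-TZVP//B3LYP-D3(BJ)/def2-SVP in the gas phase, in electronic energy, above the reactant at its lowest located minimum.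

Now the product side, taken in the order used for the barriers. The series begins here with a -13.3 kcal/mol reaction energy at B3LYP-D3(BJ)/def2-SVP in the gas phase, in electronic energy, between the reactant and the product, each at its lowest located minimum. The first single point returns a -12.4 kcal/mol reaction energy at B3LYP/6-31G(d)//B3LYP-D3(BJ)/def2-SVP in the gas phase, in electronic energy, between the reactant and the product, each at its lowest located minimum. The second has a -13.4 kcal/mol reaction energy at B3LYP-D3(BJ)/6-31G(d)//B3LYP-D3(BJ)/def2-SVP in the gas phase, in electronic energy, between the reactant and the product, each at its lowest located minimum. From the third comes a -13.0 kcal/mol reaction energy at B3LYP-D3(BJ)/def2-TZVP//B3LYP-D3(BJ)/def2-SVP in the gas phase, in electronic energy, between the reactant and the product, each at its lowest located minimum. The fourth yields a -11.9 kcal/mol reaction energy at M06-2X/6-31G(d)//B3LYP-D3(BJ)/def2-SVP in the gas phase, in electronic energy, between the reactant and the product, each at its lowest located minimum. The fifth ends the list with a -9.8 kcal/mol reaction energy at ωB97X-D/def2-TZVP//B3LYP-D3(BJ)/def2-SVP in the gas phase, in electronic energy, between the reactant and the product, each at its lowest located minimum.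

What separates each single-point barrier from the barrier at the level of the optimised structures? For the first single point, set against B3LYP-D3(BJ)/def2-SVP, B3LYP/6-31G(d)//B3LYP-D3(BJ)/def2-SVP moves the barrier, counted from the reactant at its lowest located minimum, by 0.9 kcal/mol, which counts as about the same, both in electronic energy in the gas phase. For the second, set against B3LYP-D3(BJ)/def2-SVP, B3LYP-D3(BJ)/6-31G(d)//B3LYP-D3(BJ)/def2-SVP moves the barrier, counted from the reactant at its lowest located minimum, by 0.2 kcal/mol, which counts as about the same, both in electronic energy in the gas phase. For the third, set against B3LYP-D3(BJ)/def2-SVP, B3LYP-D3(BJ)/def2-TZVP//B3LYP-D3(BJ)/def2-SVP lowers the barrier, counted from the reactant at its lowest located minimum, by 1.5 kcal/mol, both in electronic energy in the gas phase. For the fourth, set against B3LYP-D3(BJ)/def2-SVP, M06-2X/6-31G(d)//B3LYP-D3(BJ)/def2-SVP raises the barrier, counted from the reactant at its lowest located minimum, by 7.3 kcal/mol, both in electronic energy in the gas phase. For the fifth, set against B3LYP-D3(BJ)/def2-SVP, ωB97X-D/def2-TZVP//B3LYP-D3(BJ)/def2-SVP raises the barrier, counted from the reactant at its lowest located minimum, by 3.6 kcal/mol, both in electronic energy in the gas phase.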